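Let's begin with what the forecaster could see, and what it could not. What did it have? The structures, the bonds that change, the level, the medium and the question. What did it lack? Any number from the calculation. You now stand in the same place, so look at the step: `n1c([c:5]([Cl:2])c(n1C)C(NCc1ccc(cc1)C(C)(C)C)=O)CC(F)F.c1cccc[c:6]1[O-:4]>>c1(CNC(=O)c2n(nc([c:5]2[O:4][c:6]2ccccc2)CC(F)F)C)ccc(C(C)(C)C)cc1.[Cl-:2]`. The change drawn is an attack of an anionic nucleophile on a halogen-bearing aromatic carbon.

Read the drawing with me. The substrate carries a five-membered ring with two nitrogens. C5 bears the chlorine, and its two ring neighbours bear the difluoroethyl group and the amide group. In the product O4 sits on C5, and chloride stands alone. So C5-O4 forms and C5-Cl2 breaks.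

What did the forecaster make of this? It reasoned that this ring carbon would be a poor site for attack. It thought the ring nitrogens could not take up the negative charge directly. It expected the only real help to come from the carboxamide, with some inductive pull from the difluoroethyl group. Phenoxide was thought to be a weak nucleophile with its charge spread out. The forecaster pictured a single concerted event with no stable addition intermediate. It also reasoned that the two partners should begin strongly bound, with the phenoxide oxygen held at the amide hydrogen. The barrier would then have to repay part of that binding, disturb the aromatic ring and push charge onto a ring that accepts it poorly. The amide hydrogen could stay near the attacking oxygen and could help the departing chloride, which would recover some of the cost. For the saddle point, the forecaster reasoned that such a ring would need phenoxide close in before chloride departed. It expected the forming bond to be clearly longer than a finished one. It expected the bond to chlorine to be stretched beyond its normal length. The forecaster guessed one figure for the barrier and one length for each of these two bonds.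

Now for the calculation. Behind energies and geometries stands OrbMol v2 (a neural network potential). Gas-phase free energy (low modes treated after Grimme, at 298 K and 1 atm) is meant, counted from the complex of the two partners, if nothing else is said.

How high is the barrier? The calculation yields a barrier of 34.4 kcal/mol. The blind forecast of 33.0 kcal/mol for the barrier was 1.4 kcal/mol too low. For the reaction as a whole, you get a -16.3 kcal/mol reaction energy, between the path's two minima, where the products lie together as one complex. A single initial conformer stands behind the barrier.

What does the saddle point look like? GFN2-xTB yielded both the charges and the Wiberg bond orders. There you read a bond order of 0.50 for C5-O4 at the saddle, a bond order of 0.83 for C5-Cl2 and a bond order of 1.16 for C6-O4.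

And the distances? The bond to oxygen shows C5-O4 measuring 1.36 Å at the product end of the path and a C5-O4 distance of 1.75 Å in the transition state. The forecast of 1.80 Å for C5-O4 came out 0.05 Å too long. The bond to chlorine shows C5-Cl2 at 1.71 Å at the start of the path and a C5-Cl2 distance of 1.84 Å at the saddle point. The guess of 2.15 Å for C5-Cl2 turned out 0.31 Å too long. The potential imitates ωB97M-V with def2-TZVPD. The energy of the saddle point was lowered by three tenths of a kcal/mol, to match DFT on similar steps.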